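`CC(C)(C)[CH:4]=[N+:3]=[N-:9].C[C:1]#[C:2]Br`

Five atoms carry every change in this step: C4, N3 and N9 of `CC(C)(C)[CH:4]=[N+:3]=[N-:9]`, and C1 and C2 of `C[C:1]#[C:2]Br`. At the saddle point these reacting atoms form a ring of five.

What can be read off the drawn structures? In the diazo compound, C4 bears a hydrogen and the tert-butyl group and is doubly bonded to N3, which holds the formal positive charge; the terminal N9 holds the negative one. In the alkyne, C1 bears the methyl group and C2 the bromine. The product is `CC(C)(C)[C@@H:4]1[N:3]=[N:9][C:2](Br)=[C:1]1C`.

Which bonds are made? C4-C1 forms and N9-C2 forms, so the two ends of the diazo unit are joined to the two alkyne carbons. C4-N3 drops to a single bond. The triple bond C1-C2 is drawn as a double bond in the product. Both formal charges are gone, and C4 has become a stereocentre with four different neighbours.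

How high is the saddle point, and what does the answer depend on? A convention is needed here: the level is B3LYP-D3(BJ)/def2-SVP in the gas phase and the energies are given in electronic energy, unless something else is named; a barrier is counted from the separated molecules. The saddle point and the minima on both sides were optimised at that level, and every other level named below is a single point on those structures. For the geometry's own level the result is a barrier in electronic energy above the separated molecules at B3LYP-D3(BJ)/def2-SVP in the gas phase that comes to 13.5 kcal/mol. The ring closure comes with a -59.6 kcal/mol reaction energy in electronic energy between the separate, relaxed molecules of the two sides at B3LYP-D3(BJ)/def2-SVP in the gas phase.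

What is left when the dispersion term is taken away? Then the calculation finds a barrier in electronic energy above the separated molecules at B3LYP/def2-SVP//B3LYP-D3(BJ)/def2-SVP in the gas phase that comes to 21.9 kcal/mol. Put as a difference, at B3LYP-D3(BJ)/def2-SVP, in electronic energy, the D3(BJ) dispersion term lowers the barrier, counted from the separated molecules, by 8.4 kcal/mol. For the reaction energy the same treatment yields a -50.3 kcal/mol reaction energy in electronic energy between the separate, relaxed molecules of the two sides at B3LYP/def2-SVP//B3LYP-D3(BJ)/def2-SVP in the gas phase.

What does the next level in the series say about the same structures? The single points lead to a barrier in electronic energy above the separated molecules at PBE0-D3(BJ)/def2-TZVP//B3LYP-D3(BJ)/def2-SVP in the gas phase that comes to 15.0 kcal/mol. Against the geometry's own level, in electronic energy in the gas phase, the change from B3LYP-D3(BJ)/def2-SVP to PBE0-D3(BJ)/def2-TZVP//B3LYP-D3(BJ)/def2-SVP raises the barrier, counted from the separated molecules, by 1.5 kcal/mol. The product side comes out with a -64.4 kcal/mol reaction energy in electronic energy between the separate, relaxed molecules of the two sides at PBE0-D3(BJ)/def2-TZVP//B3LYP-D3(BJ)/def2-SVP in the gas phase.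

And the remaining level? Here the reaction is assigned a -60.5 kcal/mol reaction energy in electronic energy between the separate, relaxed molecules of the two sides at ωB97X-D/def2-TZVP//B3LYP-D3(BJ)/def2-SVP in the gas phase. The saddle point stands at a barrier in electronic energy above the separated molecules at ωB97X-D/def2-TZVP//B3LYP-D3(BJ)/def2-SVP in the gas phase that comes to 18.8 kcal/mol. As for the shift, in electronic energy in the gas phase, the change from B3LYP-D3(BJ)/def2-SVP to ωB97X-D/def2-TZVP//B3LYP-D3(BJ)/def2-SVP raises the barrier, counted from the separated molecules, by 5.3 kcal/mol.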